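Look at what has to happen in `F[c:5]1[cH:11][cH:8][cH:7][c:13]([O:9][CH2:4][CH:2]=[CH2:12])[cH:6]1>>F[C:5]1=[CH:11][CH:8]=[CH:7][C:13](=[O:9])[C@@H:6]1[CH2:12][CH:2]=[CH2:4]`. C6-C12 forms and O9-C4 breaks; those are the one new bond and the one lost bond of this step. The allyl group lets go of the oxygen at C4 and takes hold of the ring carbon C6 through its other end, C12.

What goes along with that in the drawing? C13-O9 rises to a double bond, which gives the carbonyl group of `[CH2:4]=[CH:2][CH2:12][C@H:6]1[C:13](=[O:9])[CH:7]=[CH:8][CH:11]=[C:5]1F`. In the allyl chain C4-C2 rises to a double bond and C2-C12 drops to a single bond. C6 ends up as a carbon with four single bonds, next to the carbon C5 that bears the fluorine.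

Which atoms take part directly? Count them with me: O9, C4, C2, C12, C6, C13. At the saddle point these six reacting atoms form a ring, and its shape is a chair. Bonds on the other side of the carbon ring, such as C7-C8, change as well and lie outside it.

Now the questions. How high is the barrier of this step, and what does the number become when another level is applied to the same optimised structures? You need a convention to start with: what follows is electronic energy at B3LYP-D3(BJ)/def2-SVP in the gas phase wherever nothing else is named, with each barrier counted from the reactant at its lowest located minimum.

For the step as optimised, the calculation finds a barrier of 33.7 kcal/mol in electronic energy above the reactant at its lowest located minimum at B3LYP-D3(BJ)/def2-SVP in the gas phase. On the product side of the balance you get a reaction energy of 8.8 kcal/mol in electronic energy between the separate, relaxed molecules of the two sides at B3LYP-D3(BJ)/def2-SVP in the gas phase.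

What is left when the dispersion term is taken away? The single points yield a barrier of 37.3 kcal/mol in electronic energy above the reactant at its lowest located minimum at B3LYP/def2-SVP//B3LYP-D3(BJ)/def2-SVP in the gas phase. As for the term itself, at B3LYP-D3(BJ)/def2-SVP, in electronic energy, the D3(BJ) dispersion term lowers the barrier, counted from the reactant at its lowest located minimum, by 3.6 kcal/mol. For the balance between the two sides, the same single points return a reaction energy of 10.5 kcal/mol in electronic energy between the separate, relaxed molecules of the two sides at B3LYP/def2-SVP//B3LYP-D3(BJ)/def2-SVP in the gas phase.

And the remaining level, with the dispersion term back in place? Here the result is a barrier of 36.7 kcal/mol in electronic energy above the reactant at its lowest located minimum at PBE0-D3(BJ)/def2-SVP//B3LYP-D3(BJ)/def2-SVP in the gas phase. The balance of the two sides comes out as a reaction energy of 8.5 kcal/mol in electronic energy between the separate, relaxed molecules of the two sides at PBE0-D3(BJ)/def2-SVP//B3LYP-D3(BJ)/def2-SVP in the gas phase. Set against the starting number, going from B3LYP-D3(BJ)/def2-SVP to PBE0-D3(BJ)/def2-SVP//B3LYP-D3(BJ)/def2-SVP, in electronic energy in the gas phase, raises the barrier, counted from the reactant at its lowest located minimum, by 3.0 kcal/mol.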